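`C/[CH:7]=[CH:1]/[CH-:8][N+:6](c1ccc(C#N)cc1)=[CH2:4]>>C[C@H:7]1[CH2:4][N:6](c2ccc(C#N)cc2)[CH:8]=[CH:1]1`

`C/[CH:7]=[CH:1]/[CH-:8][N+:6](c1ccc([N+](=O)[O-])cc1)=[CH2:4]>>C[C@@H:7]1[CH2:4][N:6](c2ccc([N+](=O)[O-])cc2)[CH:8]=[CH:1]1`

The two reactions shown share their class: either one, taken from left to right as drawn, is a 1,5-electrocyclisation of a C-vinyl azomethine ylide.

Same in both members: the left-hand side is an open chain running C4, N6, C8, C1, C7, with a methyl group on C7 and an aryl ring on N6. C4 is a methylene end, double-bonded to N6. N6 carries a formal positive charge and C8 a formal negative one. C1-C7 is drawn as a double bond, and C8-C1 as a single bond.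

The right-hand side of each reaction is a five-membered ring of four carbons and one nitrogen. Going round it, the atoms are N6, C4, C7, C1, C8. N6 and C8 carry no formal charge there.

The bond that the right-hand side has and the left-hand side has not is C4-C7, which forms between the methylene end and the carbon bearing the methyl group. No connection between two atoms is gone. N6-C4 drops to a single bond, C1-C7 drops to a single bond, and C8-C1 rises to a double bond.

The one change between the members is the group on N6, which is the 4-cyanophenyl group in the 4-cyanophenyl member and the 4-nitrophenyl group in the 4-nitrophenyl member. On both sides this aryl group sits directly on N6, an atom whose bonds change. Its cyano or nitro group stands on the ring carbon opposite the one bonded to N6, away from the atoms whose bonds change.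

A reaction energy is, for both members, the difference between the reactant and the product, each at its lowest located minimum, left-hand side subtracted from right-hand side; reaction energies are ranked with their signs, the more negative being the lower, and not ranked at 1.0 kcal/mol or less apart; what is compared throughout is the electronic reaction energy in the gas phase; the four numbers rest on the structures optimised at B3LYP-D3(BJ)/def2-SVP.

The reaction energies at B3LYP/def2-SVP are -43.6 kcal/mol (the 4-cyanophenyl member) and -45.9 kcal/mol (the 4-nitrophenyl member), so that the 4-nitrophenyl member lies 2.3 kcal/mol lower.

Taken at B3LYP-D3(BJ)/def2-SVP, the reaction energy is -45.1 kcal/mol in the 4-cyanophenyl member's case and -46.8 kcal/mol in the 4-nitrophenyl member's; the difference comes to 1.7 kcal/mol, and the lower value belongs to the 4-nitrophenyl member.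

The difference, the 4-nitrophenyl member's reaction energy less the 4-cyanophenyl member's, is what a formal exchange would cost or give: the 4-nitrophenyl member's reaction forwards together with the 4-cyanophenyl member's backwards.

As the level changes, the 4-cyanophenyl member's reaction energy shifts by -1.5 kcal/mol, the 4-nitrophenyl member's by -0.9 kcal/mol; the difference was -2.3 kcal/mol and becomes -1.7 kcal/mol: a change of 0.6 kcal/mol.

From 112 reactions of this class 154 pairs were formed and counted: a pair's difference changes by a median of 0.2 kcal/mol, against 0.6 kcal/mol for a reaction energy alone, both as sizes; in eight pairs out of ten the change is 0.8 kcal/mol or less; ranking is possible at B3LYP/def2-SVP for 129 pairs: at B3LYP-D3(BJ)/def2-SVP the ranking comes out the same in 126, opposite in none, too close to call in 3; this pair is one of the pairs counted for the class.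

For a pair of the class that was not counted, the difference at B3LYP-D3(BJ)/def2-SVP can be put equal to the one at B3LYP/def2-SVP, a rule that is off by 0.8 kcal/mol or less eight times out of ten; of the 129 ranked pairs the ranking survives in 126; a difference changes by 0.2 kcal/mol in the median, a reaction energy on its own shifts by 0.6 kcal/mol: at least twice as much; whether either level is right in itself, these counts do not say.

Carried over unchanged, this pair's difference would be off by 0.6 kcal/mol, within the 0.8 kcal/mol allowed; the 4-nitrophenyl member stays the lower member, at B3LYP/def2-SVP and at B3LYP-D3(BJ)/def2-SVP.

How often such an estimate holds was counted on some computed cases of the class; for further cases it may hold less often.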